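I start from the drawing: `Br[C:9]([CH:4]=[CH2:7])=[CH2:6].FC(F)(F)c1cccc(C[CH:3]=[O:2])c1>>FC(F)(F)c1cccc(C[C@@H:3]2[CH2:6][C:9](Br)=[CH:4][CH2:7][O:2]2)c1`. This is the 3-(trifluoromethyl)phenyl member. C3 is the aldehyde carbon, double-bonded to O2. It carries one methylene, and that methylene carries the 3-(trifluoromethyl)phenyl ring. C6 and C7 are the two terminal carbons of the diene `[CH2:7]=[CH:4][C:9](=[CH2:6])Br`. Bromine sits on C9, next to C6. Two bonds form: C6-C3 and C7-O2. A six-membered ring closes. C3-O2, C6-C9 and C4-C7 drop to single bonds, and C9-C4 rises to a double bond. Now the other aldehyde, `[O:2]=[CH:3]CCc1ccccc1`, from the benzyl member. Its C3 carries two methylenes in a row and then a plain phenyl ring. The diene is the same. The one change sits in the chain on C3, an atom that gains a bond.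

What should that change do? The forecaster reasoned that the diene would give electrons and the carbonyl would accept them. Anything that lowered the vacant orbital of the carbonyl should then lower the barrier. The forecaster expected the electron-poor arene to pull density out of the C3-O2 unit from one saturated carbon away. It pictured that arene as a better partner for contact with the diene. The chain of the benzyl member would insulate a neutral phenyl ring and should act as a plain alkyl group. The forecaster concluded that the 3-(trifluoromethyl)phenyl member would have the lower barrier, and it guessed a size for the gap.

Unless something else is named, an energy here is an electronic energy at ωB97M-V/def2-TZVP on geometries from B3LYP-D3(BJ)/def2-SVP in the gas phase and a barrier is counted from the separated molecules. The blind forecast that the 3-(trifluoromethyl)phenyl member would have the lower barrier holds: the barrier in electronic energy above the separated molecules at ωB97M-V/def2-TZVP//B3LYP-D3(BJ)/def2-SVP in the gas phase for the 3-(trifluoromethyl)phenyl member, 23.2 kcal/mol, is lower than that for the benzyl member, 26.9 kcal/mol. On the size of the gap, the blind forecast of 1.5 kcal/mol for the gap by which the 3-(trifluoromethyl)phenyl member would lie below the other, both barriers taken in electronic energy above the separated molecules at ωB97M-V/def2-TZVP//B3LYP-D3(BJ)/def2-SVP in the gas phase, came out 2.2 kcal/mol too small. In the calculation, the barrier in electronic energy above the separated molecules at ωB97M-V/def2-TZVP//B3LYP-D3(BJ)/def2-SVP in the gas phase of the 3-(trifluoromethyl)phenyl member lies 3.7 kcal/mol below that of the benzyl member.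

Now I go to the transition states, one member at a time. The reacting atoms form a ring of six there, on the exo path in both members. Charges are IAO charges and bond orders are Wiberg bond orders in the IAO basis, at B3LYP-D3(BJ)/def2-SVP. I ask about C6-C3 now: it is the new bond at the carbon with the changed chain. Then I ask about C7-O2, the new bond at the oxygen of the same carbonyl. Then I ask about the charges on the four atoms that carry these bonds. The two members are about the same in the share of its change in bond order that C6-C3 has made, the share of its change in bond order that C7-O2 has made, the charge on C6, the charge on C7, the charge on C3 and the charge on O2, all at the transition state. I take that as it stands.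

Where does each transition state lie on its path? The transition state is central in both members. Where does the step end? The reaction energy in electronic energy between the separate, relaxed molecules of the two sides at ωB97M-V/def2-TZVP//B3LYP-D3(BJ)/def2-SVP in the gas phase for the benzyl member, -30.0 kcal/mol, and that for the 3-(trifluoromethyl)phenyl member, -30.2 kcal/mol, are about the same. I close with a second pair of barriers: the barrier in electronic energy above the separated molecules at B3LYP-D3(BJ)/def2-SVP in the gas phase for the benzyl member, 21.2 kcal/mol, is higher than that for the 3-(trifluoromethyl)phenyl member, 16.8 kcal/mol.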